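`F[C:8]F.CN(C)C(=O)[C:5](C)=[CH2:9]`

Two bonds have to be made in this step, C8-C9 and C8-C5, and C9-C5 drops to a single bond. The step as drawn is `F[C:8]F.CN(C)C(=O)[C:5](C)=[CH2:9]>>CN(C)C(=O)[C@@:5]1(C)[C:8](F)(F)[CH2:9]1`.

As drawn, from left to right, this step is an addition of a singlet carbene to an alkene (cyclopropanation).

Take the two partners one at a time. The carbene is `F[C:8]F`: C8 carries two fluorines and nothing else. The alkene is `[CH2:9]=[C:5](C)C(=O)N(C)C`. C5 is the substituted end of the double bond, carrying a methyl group and the dimethylamide group, which is joined through its carbonyl carbon. C9 is the methylene end, with only its two hydrogens on it. The drawn product is `CN(C)C(=O)[C@:5]1(C)[CH2:9][C:8]1(F)F`, a three-membered ring with two fluorines on one ring carbon, the methyl and dimethylamide groups on another, and a plain methylene as the third. In that product C8 is bonded to both C9 and C5, and C9-C5 is a single bond. The fluorines stay on C8, and the methyl and dimethylamide groups stay on C5.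

The transition state in the calculation is s-cis: the non-reacting carbonyl group on C5 has its oxygen on the same side of its bond to C5 as the double bond C9-C5.

What I want from the calculation is how high the barrier is, where the top lies, and how the two new bonds look along the way. Some ground rules for the numbers come next. Unless something else is named, barriers are counted from the complex of the two partners and given in electronic energy, in the gas phase, at B3LYP-D3(BJ)/def2-SVP. By bond order is meant the Wiberg bond order in the IAO basis, by charge the IAO charge.

Look at C8 and its distance to each alkene carbon, C9 and C5. The point at 24% of the stretch of the path in which the bonds change has an electronic energy at B3LYP-D3(BJ)/def2-SVP in the gas phase of 2.2 kcal/mol above the complex of the two partners, with 2.21 Å for C8-C9 (bond order 0.27), 2.69 Å for C8-C5 (0.20).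

Where does the transition state lie? The transition state comes at 35% of the stretch of the path in which the bonds change.

How high is it? The climb comes out as a barrier that comes to 2.8 kcal/mol above the complex of the two partners, in electronic energy at B3LYP-D3(BJ)/def2-SVP in the gas phase. Beside that number stands a barrier that comes to 8.2 kcal/mol above the complex of the two partners, in electronic energy at ωB97M-V/def2-TZVP//B3LYP-D3(BJ)/def2-SVP in the gas phase.

Is this transition state early or late? Early or late is judged here by the bond orders: on average the two forming bonds have come 35% of their way at the transition state (early under 40%, late over 60%), which makes it early; the place on the way, in per cent of the stretch, is a second measure. In the calculation, the path has a single stage.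

Back to C8, with C8-C9 and C8-C5 as the bonds to read. The point at 99% of the stretch of the path in which the bonds change has an electronic energy at B3LYP-D3(BJ)/def2-SVP in the gas phase of 39.2 kcal/mol below the complex of the two partners, with 1.47 Å for C8-C9 (bond order 1.00), 1.72 Å for C8-C5 (0.82). At 99% of that stretch the path is not yet at its end: the energy there lies 15.4 kcal/mol above the minimum at the product end of the path. The step as a whole has a reaction energy of -54.6 kcal/mol between the minima at the two ends of the path, in electronic energy at B3LYP-D3(BJ)/def2-SVP in the gas phase.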